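`C1CC([C@@H]2C[C@@H:6]3[N:1]=[N:4][C@H:9]2[CH:3]=[N:5]3)C1`

Let us start with C9-N4 and N1-C6, the two bonds at stake in this step, and here is the step as drawn: `C1CC([C@@H]2C[C@@H:6]3[N:1]=[N:4][C@H:9]2[CH:3]=[N:5]3)C1>>C1CC([C@@H]2C[CH:6]=[N:5][CH:3]=[CH:9]2)C1.[N:4]#[N:1]`. As drawn, from left to right, this step is a retro-Diels-Alder loss of dinitrogen from the bicyclic adduct of an azine and an alkene. What do you have on the left? The reactant `[CH:3]1=[N:5][C@@H:6]2C[C@@H](C3CCC3)[C@H:9]1[N:4]=[N:1]2` is a bicycle with C6 and C9 as its bridgeheads, and three bridges of two atoms each run between them. In one bridge, N1 and N4 are doubly bonded to each other. In the second, C3 and N5 are doubly bonded to each other. The third bridge is a methylene group and a ring carbon that carries a cyclobutyl group. Each bridgehead holds one hydrogen; C9 is bonded to the ring carbon with the cyclobutyl group, and C6 to the methylene group. What do you have on the right? There are two molecules. One is dinitrogen, `[N:4]#[N:1]`, built from N1 and N4. The other is `[CH:3]1=[CH:9][C@H](C2CCC2)C[CH:6]=[N:5]1`, a single six-membered ring with N5 as its one nitrogen atom. Which bonds are gone? C9-N4 breaks and N1-C6 breaks. Which are new? No bond joins two atoms that were unbonded on the left. N4-N1 rises to a triple bond, C9-C3 rises to a double bond, C6-N5 rises to a double bond, and N5-C3 drops to a single bond. The two levels differ in how the energy is computed, not in the structures: the geometries are those of B3LYP-D3(BJ)/def2-SVP; reaction energies are differences between the separate, relaxed molecules of the two sides; the energies are electronic, in the gas phase. This step's reaction energy reads -35.1 kcal/mol at M06-2X/def2-TZVP and -33.2 kcal/mol at ωB97M-V/def2-TZVP: the reaction energy shifts by +1.9 kcal/mol. Over 538 counted steps of this class, the median shift is +2.1 kcal/mol, with eight of ten between +1.8 kcal/mol and +2.5 kcal/mol; this step is among those counted and lies inside that span. For a further step in this class, add 2.1 kcal/mol to the value at M06-2X/def2-TZVP, and the result estimates that step's reaction energy at ωB97M-V/def2-TZVP, usually to within 0.4 kcal/mol, as far as that span reaches from the median; the margin is on the shift between the two levels alone, not on how accurate either level is. For this step the rule yields -35.1 kcal/mol plus 2.1 kcal/mol, that is -33.0 kcal/mol; the calculation at ωB97M-V/def2-TZVP has -33.2 kcal/mol, a gap of 0.2 kcal/mol, inside the margin.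

How often such an estimate holds was counted on some computed cases of the class; for further cases it may hold less often.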